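`C[C@H]1[C@H](S(C)(=O)=O)[C@:3]2(C)[N:9]=[CH:6][C@H:1]1[N:5]=[N:7]2`

C3-N7 and N5-C1 are the bonds to look at in `C[C@H]1[C@H](S(C)(=O)=O)[C@:3]2(C)[N:9]=[CH:6][C@H:1]1[N:5]=[N:7]2>>C[C@H]1[C@H](S(C)(=O)=O)[C:3](C)=[N:9][CH:6]=[CH:1]1.[N:5]#[N:7]`.

The step drawn here, read from left to right, is a retro-Diels-Alder loss of dinitrogen from the bridged adduct of an azine and an alkene or allene.

Both C3-N7 and N5-C1 break, and no bond joins two atoms that were apart in the reactant. The reactant is a single bridged bicycle. Its two bridgehead carbons are C3 and C1. Three bridges of two atoms each run between them: one holds N5 and N7, one holds N9 and C6, and the third is a pair of saturated carbons, with a methylsulfonyl group on the end at C3 and a methyl group on the end at C1. C3 carries a methyl group of its own, and C1 carries a hydrogen. As drawn, C3 and C1 are stereocentres in the reactant; on the product side both are double-bond atoms. Two molecules stand on the product side. One is dinitrogen, made of N5 and N7: the N5-N7 double bond of the reactant is its triple bond. The other is a six-membered ring with N9 as its one nitrogen. In that ring C3-N9 rises to a double bond, C6-N9 drops to a single bond, and C1-C6 rises to a double bond. No atom on either side carries a formal charge.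

The geometries, the harmonic frequencies and the energies all come from one level, B3LYP-D3(BJ)/def2-SVP in the gas phase; both reaction energies are taken between the separate, relaxed molecules of the two sides, the reactant side's energy being taken off the product side's; the class is one in which one molecule becomes two. The correction of this step is -3.9 kcal/mol: its reaction energy is -34.4 kcal/mol in electronic energy and -38.3 kcal/mol with zero-point energy. Zero-point energy is what vibrations hold even at absolute zero; one molecule ends as two, so some vibrations have turned into free motion, and the product side holds less zero-point energy. For the 8,144 computed steps of whatever class in which one molecule becomes two, the largest with 24 non-hydrogen atoms, -3.8 kcal/mol is the median correction, and from -5.0 kcal/mol to -2.4 kcal/mol lie four in five; where no class is known, take 3.8 kcal/mol off the electronic reaction energy and keep a margin of 1.4 kcal/mol. For the 538 steps counted in this class alone the correction has a median of -4.1 kcal/mol and spans -4.4 kcal/mol to -3.8 kcal/mol in four cases of five; this step's own correction lies inside that range. To estimate the reaction energy with zero-point energy of a further step of this class, take 4.1 kcal/mol off its electronic reaction energy and allow 0.3 kcal/mol (how far that range reaches from its median); neither margin says how accurate a reaction energy is at this level: each measures the spread of the correction. The coarser rule, worked on this step, gives -38.2 kcal/mol where the calculation has -38.3 kcal/mol: 0.1 kcal/mol apart, inside the coarser rule's margin of 1.4 kcal/mol. By the class's median, -34.4 kcal/mol less 4.1 kcal/mol, the estimate for this step is -38.5 kcal/mol: a gap of 0.2 kcal/mol to the computed -38.3 kcal/mol, inside the class's margin of 0.3 kcal/mol; of the two the rule by the count of molecules lands nearer.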